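A: The forecaster saw only the structures, the bonds that change, the level and the medium; it saw no number of the calculation. The reaction as drawn is `c1(-c2c(c(-c3ccccc3)nn[c:3]2[O-:4])-c2ccccc2)ccc(Cl)cc1.c1(ccc(cc1)F)[CH2:7][Br:1]>>c1(ccc([CH2:7][O:4][c:3]2c(-c3ccc(cc3)Cl)c(-c3ccccc3)c(-c3ccccc3)nn2)cc1)F.[Br-:1]`.

B: What can anyone read off that drawing?

A: O4 carries the negative charge and is bonded to C3, in a six-membered ring with two adjacent nitrogens. C7 is the methylene carbon on the fluorophenyl ring, and it bears Br1. O4-C7 forms and C7-Br1 breaks. What happens here is a substitution of halide by an aryloxide.

B: How did the forecaster judge the attacking oxygen?

A: The forecaster thought O4 a fairly weak nucleophile. It reasoned that the charge would be spread into the ring and that the chlorophenyl and phenyl groups would spread it further. It expected this to raise the barrier compared with a localised alkoxide.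

B: Did it see anything pulling the other way?

A: The forecaster judged the benzylic carbon a favourable centre and bromide a good leaving group. It thought the fluorophenyl ring should stabilise the transition state.

B: What did it picture for the two bonds at the saddle point?

A: The forecaster expected long partial bonds on both sides. It reasoned that a stabilised oxygen anion and a benzylic centre should favour them. It expected C7-Br1 to be stretched and O4-C7 to lie beyond its final length.

B: Then on to the calculation. How high is the step?

A: Both energies and geometries stem from OrbMol v2 (a neural network potential). Throughout, the zero is the two partners' complex, in gas-phase electronic energy, save where noted. The two partners face a 16.2 kcal/mol barrier. The blind forecast of 12.0 kcal/mol for the barrier lay 4.2 kcal/mol too low. The barrier comes from one starting conformer.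

B: How are the three reacting atoms arranged at the transition state?

A: The optimised structure has O4-C7-Br1 at 169° in the transition state.

B: And how much bonding does that structure show?

A: First the terms: GFN2-xTB supplied both the charges and the Wiberg bond orders. The saddle point carries O4-C7 with a bond order of 0.30 in the transition structure and C7-Br1 with a bond order of 0.48. On the ring side, the same structure has O4-C3 with a bond order of 1.37.

B: What about the lengths, beginning with the breaking bond?

A: The reactants show C7-Br1 at 1.98 Å at the path's reactant end, and the saddle point shows C7-Br1 at 2.48 Å in the transition structure. The forecast of 2.40 Å for C7-Br1 lay 0.08 Å too short.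

B: And the forming bond?

A: The product has O4-C7 at 1.44 Å at the product end of the path, and the saddle point has O4-C7 at 2.03 Å at the transition state. The forecast of 2.05 Å for O4-C7 came out 0.02 Å too long. The potential aims to copy ωB97M-V in def2-TZVPD.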